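The reaction as drawn is `[CH3:8][OH:3].C/[N:9]=[CH:4]/c1ccoc1>>[CH2:8]=[O:3].C[NH:9][CH2:4]c1ccoc1`. On the left, C8 bears O3 and three hydrogens, one of them H8, and O3 bears H3. The imine carbon C4 bears a furan ring and one hydrogen, and it is doubly bonded to N9, which bears a methyl group. Between the two sides, H8-C4 and H3-N9 form, while H8-C8 and O3-H3 break. On the product side, C8-O3 rises to a double bond and C4-N9 drops to a single bond. The step drawn here, read from left to right, is an uncatalysed transfer of two hydrogens from an alcohol to an imine.

The forecaster reasoned that two strong bonds would have to stretch simultaneously in a cyclic geometry with considerable charge separation. The forecaster judged that passage to be a demanding one. The forecaster reasoned that removing two hydrogens from the alcohol would cost more than adding them to the conjugated imine would return. It concluded that the step should end mildly uphill.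

For what follows, the level is ωB97M-V/def2-TZVP//B3LYP-D3(BJ)/def2-SVP in the gas phase and the energies are given in electronic energy, unless something else is named; a barrier is counted from the separated molecules. On that footing, the calculation finds a barrier of 31.7 kcal/mol in electronic energy above the separated molecules at ωB97M-V/def2-TZVP//B3LYP-D3(BJ)/def2-SVP in the gas phase. As to this climb, the blind forecast of 37.0 kcal/mol for the barrier in electronic energy above the separated molecules at ωB97M-V/def2-TZVP//B3LYP-D3(BJ)/def2-SVP in the gas phase was 5.3 kcal/mol too high.

The separated molecules are one possible origin of the count, and the complex that the partners form is another. Starting from that complex, the same saddle point stands at a barrier of 40.3 kcal/mol in electronic energy above the complex of the two partners at ωB97M-V/def2-TZVP//B3LYP-D3(BJ)/def2-SVP in the gas phase. The distance between the two origins can also be read at the level of the geometries. Counted from the complex of the two partners the barrier in electronic energy at B3LYP-D3(BJ)/def2-SVP in the gas phase is 14.6 kcal/mol higher than counted from the separated molecules. Keep basis-set superposition in mind: with a double-zeta basis, partners that sit close use each other's basis functions, so the complex and the saddle point both come out a few kcal/mol too low relative to the separated molecules.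

The next question concerns the method, with all structures held fixed. With the saddle point and the minima on both sides kept as optimised at B3LYP-D3(BJ)/def2-SVP, the barrier in electronic energy above the separated molecules in the gas phase comes to 21.6 kcal/mol at B3LYP-D3(BJ)/def2-SVP, 25.6 kcal/mol at ωB97X-D/def2-SVP, 29.9 kcal/mol at ωB97X-D/def2-TZVP and 31.7 kcal/mol at ωB97M-V/def2-TZVP. Set against the level of the geometries, going from B3LYP-D3(BJ)/def2-SVP to ωB97X-D/def2-SVP//B3LYP-D3(BJ)/def2-SVP, in electronic energy in the gas phase, raises the barrier, counted from the separated molecules, by 4.0 kcal/mol. The second comparison runs the same way: going from B3LYP-D3(BJ)/def2-SVP to ωB97X-D/def2-TZVP//B3LYP-D3(BJ)/def2-SVP, in electronic energy in the gas phase, raises the barrier, counted from the separated molecules, by 8.3 kcal/mol.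

The continuum media come last, each applied to the same saddle point. Going from the gas phase to a conductor-like polarizable continuum model of acetonitrile at B3LYP-D3(BJ)/def2-SVP, in electronic energy, moves the barrier, counted from the separated molecules, by 1.0 kcal/mol, which counts as about the same, and going from the gas phase to the SMD (solvation model based on density) continuum model of acetonitrile at B3LYP-D3(BJ)/def2-SVP, in electronic energy, moves the barrier, counted from the separated molecules, by 0.5 kcal/mol, which counts as about the same. In the second solvent, going from the gas phase to a conductor-like polarizable continuum model of toluene at B3LYP-D3(BJ)/def2-SVP, in electronic energy, moves the barrier, counted from the separated molecules, by 0.6 kcal/mol, which counts as about the same, and going from the gas phase to the SMD (solvation model based on density) continuum model of toluene at B3LYP-D3(BJ)/def2-SVP, in electronic energy, moves the barrier, counted from the separated molecules, by 0.1 kcal/mol, which counts as about the same.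

What remains is where the step leads. The path has a 6.7 kcal/mol reaction energy in electronic energy between the minima at the two ends of the path at ωB97M-V/def2-TZVP//B3LYP-D3(BJ)/def2-SVP in the gas phase. The same path has a 10.2 kcal/mol reaction energy in electronic energy between the minima at the two ends of the path at B3LYP-D3(BJ)/def2-SVP in the gas phase. The step also carries a 3.5 kcal/mol reaction energy in electronic energy between the separate, relaxed molecules of the two sides at ωB97M-V/def2-TZVP//B3LYP-D3(BJ)/def2-SVP in the gas phase. The blind forecast of 5.0 kcal/mol for the reaction energy in electronic energy between the separate, relaxed molecules of the two sides at ωB97M-V/def2-TZVP//B3LYP-D3(BJ)/def2-SVP in the gas phase was 1.5 kcal/mol too high, which counts as a hit.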